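`C[C:9]1=[C:3](Cl)[C@@H:1]2CC[C@H:4]1[C:8]2=[O:7]`

A chlorine atom sits on C3, a methyl group sits on C9, and one hydrogen sits on each of the bridgehead carbons C1 and C4 in the reaction as drawn: `C[C:9]1=[C:3](Cl)[C@@H:1]2CC[C@H:4]1[C:8]2=[O:7]>>C[C:9]1=[CH:4]CC[CH:1]=[C:3]1Cl.[C-:8]#[O+:7]`. The step drawn here, read from left to right, is a cheletropic loss of carbon monoxide from a cyclic ketone to a diene.

The reactant is a bridged bicyclic ketone. Three links join C1 to C4: the carbonyl carbon C8 as a one-atom bridge, the alkene carbons C3 and C9, and two methylene groups. The alkene carbons and the methylene groups, with C1 and C4, make up a six-membered carbocycle, and C8 spans it. The alkene is unsymmetrically substituted: C1 is bonded to the chlorine-bearing C3, and C4 is bonded to the methyl-bearing C9. C1 and C4 are stereocentres in the ketone. C8 bears O7 and no hydrogen, and its other two bonds go to the bridgeheads.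

Two bonds break, C1-C8 and C4-C8, and no bond forms between atoms that were unconnected in the reactant. The carbonyl carbon departs with its oxygen as carbon monoxide: C8-O7 rises to the triple bond drawn there, with a formal negative charge on C8 and a formal positive charge on O7. In the ring, C1-C3 rises to a double bond, C9-C4 rises to a double bond, and C3-C9 drops to a single bond. The product ring is a cyclohexadiene whose two new double bonds are conjugated through C3-C9. C1 and C4 are now alkene carbons bearing one hydrogen each, and they are no longer stereocentres. The two methylene groups take no part in any bond change.

B3LYP-D3(BJ)/def2-SVP, gas phase, for energies, geometries and harmonic frequencies alike; in this class one molecule passes through the saddle point, and both barriers count from the reactant at its lowest located minimum. Vibrations keep half a quantum each even at absolute zero: the zero-point energy; its change on the way to the saddle point goes into the barrier. The barrier goes from 35.3 kcal/mol in electronic energy to 32.7 kcal/mol with zero-point energy: by -2.6 kcal/mol. In the 383 reactions counted for this class the median correction is -2.5 kcal/mol, four in five from -2.8 kcal/mol to -2.3 kcal/mol. A margin of 0.3 kcal/mol around the electronic barrier less 2.5 kcal/mol took in at least four in five of these reactions: keep it for a further reaction. What the median correction gives here, 32.8 kcal/mol, misses the computed 32.7 kcal/mol by 0.1 kcal/mol: inside the margin.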